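The question: how high is the barrier of the step below, how long are its two breaking bonds at the transition state, and where on the path does that saddle point sit? A forecaster sees the structures, the bonds that change, the level and the medium, and no number of the calculation. The step as drawn is `C[C@@:6]1(c2ccco2)[CH2:2][O:7][C:8]1=O>>C[C:6](c1ccco1)=[C:8]=O.[CH2:2]=[O:7]`. The reactant holds a four-membered ring. C6 carries a methyl group and a furyl group, C8 carries the carbonyl oxygen, and the ring runs from C6 through C2, O7 and C8 back to C6. As drawn, from left to right, this step is a [2+2] cycloreversion of a beta-lactone to a ketene and a carbonyl compound. The bonds C6-C2 and O7-C8 break, while C6-C8 and C2-O7 each rise to a double bond.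

The forecaster reasoned that the step would make nothing except new double bonds out of the stretching single bonds. It expected the furyl and carbonyl groups to stabilise the developing charges and to bring the barrier somewhat below the naked thermal value. Stretching C6-C2 should put negative charge on C6 beside C8 and positive charge on C2 beside O7. The forecaster judged that stretching O7-C8 would be less comfortable, since it would separate an alkoxide from an acylium-like carbon. C6-C2 should therefore be much longer than O7-C8 at the transition state. The forecaster expected a central transition state. It reasoned that both ring bonds would have to break to a large degree before the new double bonds brought their stability, while the less stretched carbon-oxygen bond would keep the saddle point from looking like the products.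

Now the calculation, bond by bond, beginning with the carbon-carbon bond of the ring. The optimised structures have C6-C2 at 1.55 Å at the reactant end of the path and C6-C2 at 2.60 Å at the transition state. The forecast of 2.30 Å for C6-C2 is 0.30 Å shorter than the calculated value. The carbon-oxygen bond of the ring is the next question. Its two structures give O7-C8 at 1.36 Å at the reactant end of the path and O7-C8 at 1.66 Å at the transition state. The forecast of 1.85 Å for O7-C8 is 0.19 Å longer than the calculated value.

How far have the bonds come at the saddle point? By bond order is meant the Wiberg bond order in the IAO basis, by charge the IAO charge, at B3LYP-D3(BJ)/def2-SVP. The bond order of C6-C2 at the transition state, 0.24, is smaller than that of O7-C8, 0.55. The other two bonds of the ring stand with C6-C8 with a bond order of 1.31 at the transition state and C2-O7 with a bond order of 1.47. C6-C2 stands at 75% of its change in bond order, and O7-C8 stands at 49% of its change in bond order. The two breaking bonds have made 62% of their change in bond order on average. The blind forecast that the transition state would be central does not hold: the saddle point is late.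

The last question is the energy. The level is PBE0-D3(BJ)/def2-TZVP//B3LYP-D3(BJ)/def2-SVP in the gas phase and the energies are given in enthalpy, unless something else is named; a barrier is counted from the minimum at the reactant end of the path. Across the whole step the calculation has a reaction energy in enthalpy between the minima at the two ends of the path at PBE0-D3(BJ)/def2-TZVP//B3LYP-D3(BJ)/def2-SVP in the gas phase that comes to 35.1 kcal/mol. The surrounding medium comes up next, with two continuum models. Going from the gas phase to the SMD (solvation model based on density) continuum model of acetonitrile at B3LYP-D3(BJ)/def2-SVP, in electronic energy, moves the barrier, counted from the reactant at its lowest located minimum, by 0.6 kcal/mol, which counts as about the same. Going from the gas phase to the SMD (solvation model based on density) continuum model of toluene at B3LYP-D3(BJ)/def2-SVP, in electronic energy, moves the barrier, counted from the reactant at its lowest located minimum, by 0.8 kcal/mol, which counts as about the same. Now the height of the barrier itself. Keeping the structures of the saddle point and of the minima on both sides as B3LYP-D3(BJ)/def2-SVP gave them, the barrier in enthalpy above the minimum at the reactant end of the path in the gas phase is 52.8 kcal/mol at B3LYP-D3(BJ)/def2-SVP, 53.1 kcal/mol at B3LYP-D3(BJ)/6-31G(d), 59.4 kcal/mol at PBE0-D3(BJ)/def2-SVP, 63.7 kcal/mol at ωB97X-D/def2-SVP and 57.7 kcal/mol at PBE0-D3(BJ)/def2-TZVP. The blind forecast of 47.0 kcal/mol for the barrier in enthalpy above the minimum at the reactant end of the path at PBE0-D3(BJ)/def2-TZVP//B3LYP-D3(BJ)/def2-SVP in the gas phase lies 10.7 kcal/mol under the calculated value.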